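A: Start at the reactant end of the path, with the molecule as drawn: `COC(OC)[C@H:8]1[C:5](=O)[C:3](C)=[C:2]1C`. It holds a four-membered ring. C8, C5, C3 and C2 make up that ring, with C5 as the carbonyl carbon and a double bond joining C3 and C2.

B: I read a methyl group on C3 and another on C2. C8 carries a hydrogen and a carbon bearing two methoxy groups, and it is bonded to C5 on one side and to C2 on the other.

A: Now the whole change, left side to right side: `COC(OC)[C@H:8]1[C:5](=O)[C:3](C)=[C:2]1C>>COC(OC)/[CH:8]=[C:2](/C)[C:3](C)=[C:5]=O`.

B: On the right side the ring is gone. C5-C8 breaks. C5-C3 rises to a double bond, C3-C2 drops to a single bond, and C2-C8 rises to a double bond. C5 then carries two double bonds, to C3 and to its oxygen, and the two methoxy groups stay on their carbon.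

A: As drawn, from left to right, this step is an electrocyclic ring opening of a cyclobutenone to a vinylketene.

B: That covers the drawing. Open are the height of the climb, the place of the transition state along the path, and the energy gap between the two ends. Give me the terms for energies and bonds.

A: The setting, unless another is named: electronic energy, B3LYP-D3(BJ)/def2-SVP, the gas phase; a barrier is measured from the minimum at the reactant end of the path. The bond orders are of Wiberg's kind, in the IAO basis and the charges are IAO charges.

B: What does C5-C8 measure on the way up, and how high does the energy stand there?

A: Look at C5-C8: once 24% of the stretch of the path in which the bonds change lies behind, the electronic energy at B3LYP-D3(BJ)/def2-SVP in the gas phase has come to 18.3 kcal/mol above the minimum at the reactant end of the path; C5-C8 measures 1.81 Å (bond order 0.73).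

B: At what point of the stretch is C5-C8 half changed?

A: C5-C8 is half changed at 50% of the stretch of the path in which the bonds change.

B: Where does the transition state lie?

A: The transition state is reached at 61% of that stretch.

B: How far has the bond change come there?

A: Judged by how far the bond change has come at the transition state, 65% (under 40% early, over 60% late), the transition state is late; the per cent of the stretch says where it lies on the way, which is another measure. Along the path the bonds change in one stage.

B: How high is that transition state?

A: The calculation finds a barrier in electronic energy above the minimum at the reactant end of the path at B3LYP-D3(BJ)/def2-SVP in the gas phase that comes to 29.3 kcal/mol. Beside it stands a barrier in electronic energy above the minimum at the reactant end of the path at ωB97M-V/def2-TZVP//B3LYP-D3(BJ)/def2-SVP in the gas phase that comes to 32.5 kcal/mol.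

B: What does C5-C8 measure on the other side of the transition state?

A: Back to C5-C8: once 98% of the stretch of the path in which the bonds change lies behind, the electronic energy at B3LYP-D3(BJ)/def2-SVP in the gas phase has come to 22.5 kcal/mol above the minimum at the reactant end of the path; C5-C8 measures 2.53 Å (bond order 0.11). At 98% of that stretch the path is not yet at its end: the energy there lies 16.4 kcal/mol above the minimum at the product end of the path. The step has a 6.1 kcal/mol reaction energy in electronic energy between the minima at the two ends of the path at B3LYP-D3(BJ)/def2-SVP in the gas phase.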